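A: The bonds to make and break can be read off the step as drawn: `COc1cccc([C:7]2=[CH:4][C:6](=O)[C@@H:9]2C)c1>>COc1cccc(/[C:7]([CH:4]=[C:6]=O)=[CH:9]\C)c1`. C6-C9 breaks. C4-C7 drops to a single bond. C7-C9 rises to a double bond, and C6-C4 rises to a double bond.

B: Which groups stand on those atoms?

A: The reactant holds a four-membered ring. C6 carries the carbonyl oxygen, C9 carries the methyl group and one hydrogen, C4 carries one hydrogen, and C7 carries the methoxyphenyl group.

B: And on the right-hand side?

A: The four-membered ring is gone. C6 keeps its oxygen and now stands between that oxygen and C4, with double bonds to both. C7 still holds the methoxyphenyl group, and C9 still holds the methyl group, in a chain that runs from C6 through C4 and C7 to C9.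

B: As drawn, from left to right, this step is an electrocyclic ring opening of a cyclobutenone to a vinylketene.

A: From here on we talk in energies and bond orders. The level is B3LYP-D3(BJ)/def2-SVP in the gas phase and the energies are given in electronic energy, unless something else is named; a barrier is counted from the minimum at the reactant end of the path. Bond orders are Wiberg bond orders in the IAO basis and charges are IAO charges.

B: Take C6-C9, the bond that breaks. What length and bond order does it have midway through the stretch in which the bonds change?

A: In the calculation, 51% of the way along the stretch of the path in which the bonds change the electronic energy at B3LYP-D3(BJ)/def2-SVP in the gas phase lies 25.3 kcal/mol above the minimum at the reactant end of the path; C6-C9 measures 2.08 Å (bond order 0.45).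

B: Where does the transition state lie?

A: The transition state is reached at 53% of the stretch of the path in which the bonds change.

B: How high does it stand?

A: For that saddle point the calculation gives a barrier above the minimum at the reactant end of the path, in electronic energy at B3LYP-D3(BJ)/def2-SVP in the gas phase that comes to 25.4 kcal/mol. Beside it stands a barrier above the minimum at the reactant end of the path, in electronic energy at ωB97M-V/def2-TZVP//B3LYP-D3(BJ)/def2-SVP in the gas phase that comes to 28.2 kcal/mol.

B: At what point of the stretch has C6-C9 gone through the middle of its change?

A: C6-C9 has made half of its change by 49% of the stretch of the path in which the bonds change.

B: And in terms of bond order, how far has the breaking bond got at the transition state?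

A: At the transition state the breaking bond stands at 56% of its change in bond order; under 40% counts as early and over 60% as late, so it is central; the per cent of the stretch measures something else, the place on the way. The path has a single stage.

B: Stay with C6 and C9 past the transition state. How far apart do they stand near the close of the stretch?

A: On the computed path, 99% of the way along the stretch of the path in which the bonds change the electronic energy at B3LYP-D3(BJ)/def2-SVP in the gas phase lies 14.9 kcal/mol above the minimum at the reactant end of the path; C6-C9 measures 2.50 Å (bond order 0.10). From the point at 99% of that stretch the energy has 12.2 kcal/mol yet to fall to the minimum at the product end of the path. The calculation finds a reaction energy of 2.7 kcal/mol between the minima at the two ends of the path, in electronic energy at B3LYP-D3(BJ)/def2-SVP in the gas phase.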